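Notes to self on one barrier. Reacting atoms, as drawn: `[CH:9]#[N+:8][O-:4].CC(C)(C)[C:5]#[CH:6]>>CC(C)(C)[c:5]1[o:4][n:8][cH:9][cH:6]1`. In the first molecule C9 carries one hydrogen and is triple-bonded to N8, which has the positive formal charge, and O4 on N8 has the negative one. In the second molecule a tert-butyl group sits on C5, while C6 at the other end of the triple bond carries only a hydrogen. On the right C9-C6 and O4-C5 are new bonds, and a ring of five atoms closes.

As drawn, from left to right, this step is a 1,3-dipolar cycloaddition of a nitrile oxide to an alkyne.

From the structures one would expect a reactive dipole with a low cost of distortion. The forecaster reasoned that the nearly linear dipole needs only modest bending to reach the transition state, so the cost should stay low. The forecaster thought the tert-butyl group electronically mild, and it expected only a small added penalty on the barrier. The forecaster reasoned that turning two pi bonds into two single bonds and gaining an aromatic ring should set the reaction energy, and it expected the tert-butyl group to temper that slightly.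

Now the height of the saddle point. To fix terms, the setting, unless another is named: electronic energy, ωB97M-V/def2-TZVP//B3LYP-D3(BJ)/def2-SVP, the gas phase, with a barrier measured from the separated molecules. The calculation finds a 15.1 kcal/mol barrier at ωB97M-V/def2-TZVP//B3LYP-D3(BJ)/def2-SVP in the gas phase, in electronic energy, above the separated molecules. The blind forecast of 11.5 kcal/mol for the barrier in electronic energy above the separated molecules at ωB97M-V/def2-TZVP//B3LYP-D3(BJ)/def2-SVP in the gas phase came out 3.6 kcal/mol too low.

That count starts from the separated molecules. A second starting point is the complex of the two partners. From it the climb comes out as an 18.0 kcal/mol barrier at ωB97M-V/def2-TZVP//B3LYP-D3(BJ)/def2-SVP in the gas phase, in electronic energy, above the complex of the two partners. The distance between the two zeros can also be stated directly. Counted from the complex of the two partners the barrier in electronic energy at B3LYP-D3(BJ)/def2-SVP in the gas phase is 4.7 kcal/mol higher than counted from the separated molecules. Keep basis-set superposition in mind: with a double-zeta basis, partners that sit close use each other's basis functions, so the complex and the saddle point both come out a few kcal/mol too low relative to the separated molecules.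

Next, the level of theory, with the geometries left alone. The barrier in electronic energy above the separated molecules in the gas phase, always with the saddle point and the minima on both sides as optimised at B3LYP-D3(BJ)/def2-SVP, comes to 10.1 kcal/mol at B3LYP-D3(BJ)/def2-SVP, 12.9 kcal/mol at B3LYP/6-31G(d), 17.1 kcal/mol at M06-2X/def2-TZVP, 16.7 kcal/mol at ωB97X-D/def2-TZVP and 15.1 kcal/mol at ωB97M-V/def2-TZVP. Each shift can be read against the level of the geometry. Going from B3LYP-D3(BJ)/def2-SVP to B3LYP/6-31G(d)//B3LYP-D3(BJ)/def2-SVP, in electronic energy in the gas phase, raises the barrier, counted from the separated molecules, by 2.8 kcal/mol. Likewise, going from B3LYP-D3(BJ)/def2-SVP to M06-2X/def2-TZVP//B3LYP-D3(BJ)/def2-SVP, in electronic energy in the gas phase, raises the barrier, counted from the separated molecules, by 7.0 kcal/mol. And going from B3LYP-D3(BJ)/def2-SVP to ωB97X-D/def2-TZVP//B3LYP-D3(BJ)/def2-SVP, in electronic energy in the gas phase, raises the barrier, counted from the separated molecules, by 6.6 kcal/mol.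

Last, where the step leads. The step ends with a reaction energy of -86.6 kcal/mol at ωB97M-V/def2-TZVP//B3LYP-D3(BJ)/def2-SVP in the gas phase, in electronic energy, between the separate, relaxed molecules of the two sides. The blind forecast of -66.0 kcal/mol for the reaction energy in electronic energy between the separate, relaxed molecules of the two sides at ωB97M-V/def2-TZVP//B3LYP-D3(BJ)/def2-SVP in the gas phase came out 20.6 kcal/mol too high. The path closes with a reaction energy of -83.7 kcal/mol at ωB97M-V/def2-TZVP//B3LYP-D3(BJ)/def2-SVP in the gas phase, in electronic energy, between the minima at the two ends of the path. The geometry's own level returns a reaction energy of -79.5 kcal/mol at B3LYP-D3(BJ)/def2-SVP in the gas phase, in electronic energy, between the minima at the two ends of the path.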